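Here is our step, with the reacting atoms labelled: `COC(=O)[C:10]1=[C:8](C2CCC2)[N:9](C)[C:3](=[O:5])[C:6]1=[O:1]>>COC(=O)[C:10](/[C:8](C1CCC1)=[N:9]/C)=[C:6]=[O:1].[C-:3]#[O+:5]`. Start with what sits on those atoms as drawn. What does C8 carry? A cyclobutyl group, and C8 stands in a double bond to C10. And C10? It carries the methyl ester group, so an ester carbonyl sits right next to that double bond. N9 carries a methyl group. C3 and C6 carry no carbon group of their own: each holds one oxygen, O5 on C3 and O1 on C6, and these two carbonyl carbons are bonded to each other.

Now walk round the ring of the reactant. You pass C10, C8, N9, C3 and C6, and C6 is bonded back to C10, so this is a five-membered ring with one nitrogen in it. On the right of the arrow stand two molecules, `C/N=C(/C(=C=O)C(=O)OC)C1CCC1` and `[C-]#[O+]`.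

The step drawn here, read from left to right, is a loss of carbon monoxide from a pyrrole-2,3-dione to an imidoylketene.

Which bonds go? Two bonds break, N9-C3 and C3-C6. Both of them end at C3, so C3 departs from the ring with O5 still attached, and the ring opens. Does any new bond form between atoms that were apart? None does. One molecule goes in and two come out. In the departing molecule, C3-O5 rises to a triple bond.

What becomes of the open chain? N9-C8 rises to a double bond. That is the imine end of the product, with the methyl group still on N9 and the cyclobutyl group still on C8. C10-C8 drops to a single bond. C6-C10 rises to a double bond. C6 keeps O1, and the atoms C10, C6 and O1 now stand in a row as the ketene unit. Where is the ester? It stays on C10, and C10 stands between the ketene carbon C6 and the imine carbon C8. So the double bond of the ring has moved on both sides: the chain reads nitrogen, C8, C10, C6, oxygen, with double bonds at N9-C8 and C6-C10.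

How far a bond has come means the share that it has made of its change in Wiberg bond order between the path's two ends; energies are electronic, at B3LYP-D3(BJ)/def2-SVP, in the gas phase, counted from the minimum at the reactant end of the path.

This step's barrier is 47.2 kcal/mol and its reaction energy +36.8 kcal/mol.

The saddle point in numbers: N9-C3 2.09 Å (bond order 0.32) and C3-C6 2.29 Å (bond order 0.23).

The 128 steps of its class, computed alike, have a median of 74% for how far the two breaking bonds have come at the saddle point, and eight of ten lie between 72% and 77%; here it is 74% on the mean: this step lies inside that span.

Cut in two at their median reaction energy, +37.8 kcal/mol, these steps part so: the less uphill half has its saddle points at a median of 73%, the other half at 75%: in this class the bonds have come less far at the saddle points of the less uphill steps; this step is of the less uphill half.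

Its class beside two others computed alike, in the order of their median reaction energies; each gives that median and the median of how far the bonds have come at the saddle points: 32 steps of the kind an uncatalysed four-centre hydrosilylation of a carbonyl group: -36.1 kcal/mol, 42%; 674 steps of the kind a 1,3-dipolar cycloaddition of a diazo compound to an alkene: -23.3 kcal/mol, 34%; this step's own class, 128 steps: +37.8 kcal/mol, 74%.

Eight of ten or more of the steps of this step's class keep within 3 points of its median; allow for as much on a next step of the class; less far the less uphill that next step is. This step's reaction energy is better taken from ωB97M-V/def2-TZVP, which on the same geometries gives +28.1 kcal/mol. At ωB97M-V/def2-TZVP the median reaction energy for this step's class would be about +29 kcal/mol in place of +37.8 kcal/mol. At ωB97M-V/def2-TZVP the median reaction energy for the 1,3-dipolar cycloaddition of a diazo compound to an alkene would be about -31 kcal/mol in place of -23.3 kcal/mol.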